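The bonds to make in `C=C[C:2]#[N+:3][O-:5].COC[C:4](C)=[S:7]>>C=C[C:2]1=[N:3][O:5][C@:4](C)(COC)[S:7]1` are C2-S7 and O5-C4. No bond breaks outright: S7-C4 drops to a single bond, and C2-N3 goes from triple to double. The step drawn here, read from left to right, is a 1,3-dipolar cycloaddition of a nitrile oxide to a thiocarbonyl group. Partner A is `C=C[C:2]#[N+:3][O-:5]`, which bears C2, N3 and O5, and partner B is `COC[C:4](C)=[S:7]`, which bears C4 and S7. In partner A, N3 carries a formal positive charge and O5 a formal negative one; in the product both are neutral. C2 bears a vinyl group, and C4 bears a methyl group and a methoxymethyl group. The new ring holds five atoms: C2, N3, O5, C4 and S7.

That leaves several open questions. Which partner gives electrons to the other? What does it cost to bend each partner into shape? How high is the climb, and where does the step end? Charges are IAO charges and bond orders are Wiberg bond orders in the IAO basis, at B3LYP-D3(BJ)/def2-SVP. With that settled, how long are the new bonds at the transition state, and which of C2-S7 and O5-C4 has come further?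

The optimised transition state has 2.49 Å for C2-S7 and 2.31 Å for O5-C4 at the transition state. Compare C2-S7 measuring 1.78 Å at the product end of the path and O5-C4 measuring 1.44 Å. C2-S7 has covered 25% of the way to its product bond order at the transition state, and O5-C4 has covered 22% of the way to its product bond order. At the transition state, C2-S7 and O5-C4 are about equally far along, and the transition state is early. The bonds already present in the partners stand at C2-N3 with a bond order of 2.11 at the transition state, S7-C4 with a bond order of 1.59 and N3-O5 with a bond order of 1.40. Along the path the bonds change in one stage.

Now the electrons: in the calculation, partner A has given up 0.04 e of charge at the transition state, and partner B has taken up 0.04 e of charge at the transition state.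

Next come the energies. The level is ωB97M-V/def2-TZVP//B3LYP-D3(BJ)/def2-SVP in the gas phase and the energies are given in electronic energy, unless something else is named; a barrier is counted from the complex of the two partners. As for the cost of bending the two molecules, the electronic distortion energy of partner B at B3LYP-D3(BJ)/def2-SVP in the gas phase, 3.5 kcal/mol, is smaller than that of partner A, 12.2 kcal/mol. Set against this cost stands an electronic interaction energy of -16.5 kcal/mol between the two distorted partners at the transition state at B3LYP-D3(BJ)/def2-SVP in the gas phase. For the climb itself, the calculation gives a 9.6 kcal/mol barrier in electronic energy above the complex of the two partners at ωB97M-V/def2-TZVP//B3LYP-D3(BJ)/def2-SVP in the gas phase. The ring closes with a -41.8 kcal/mol reaction energy in electronic energy between the minima at the two ends of the path at ωB97M-V/def2-TZVP//B3LYP-D3(BJ)/def2-SVP in the gas phase.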